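I start with what is drawn. The reactant is `O=[C:6]1[CH2:9][C@:2](c2ccccc2)(C2CCC2)[O:8]1`. It holds a four-membered ring with an ester group built into it. In that ring C6 is the carbonyl carbon and O8 is the ring oxygen bonded to it. C9 is a methylene group between C6 and C2. C2 is quaternary: it carries O8, C9, a phenyl group and a cyclobutyl group. The four ring bonds are O8-C6, C2-O8, C9-C2 and C9-C6. I note that and move on.

The ring can come apart in two ways, and each way cuts two opposite ring bonds. One branch is the loss of carbon dioxide: `O=[C:6]1[CH2:9][C@:2](c2ccccc2)(C2CCC2)[O:8]1>>O=[C:6]=[O:8].c1ccc([C:2](C2CCC2)=[CH2:9])cc1`. Here C9-C6 and C2-O8 break. C9-C2 rises to a double bond, and O8-C6 rises to a double bond. C6 leaves with both of its oxygens, as `O=C=O`, and the alkene `C=C(c1ccccc1)C1CCC1` stays behind.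

The other branch is the loss of a ketene: `O=[C:6]1[CH2:9][C@:2](c2ccccc2)(C2CCC2)[O:8]1>>O=[C:6]=[CH2:9].c1ccc([C:2](C2CCC2)=[O:8])cc1`. Now C9-C2 and O8-C6 break. C9-C6 rises to a double bond, and C2-O8 rises to a double bond. The fragments are `C=C=O` and the ketone `O=C(c1ccccc1)C1CCC1`. So the same four ring bonds serve both paths with their roles swapped: what breaks on one path gains order on the other.

What would the structures alone lead one to say? The forecaster reasoned that positive charge would build on C2 as C2-O8 stretched. The phenyl and cyclobutyl groups on C2 should support that charge, and the departing oxygen should carry the negative charge comfortably. The forecaster expected the carbon dioxide and the conjugated alkene to pull the barrier down. On the ketene path the forecaster reasoned that breaking C9-C2 would place charge on a methylene carbon next to a carbonyl. That should be a poorer site than C2, and the groups on C2 should give no help. The forecaster judged that ketene would be a high-energy fragment. It thought the products would give little assistance. The forecaster expected that the carbon dioxide path would have the lower barrier. It guessed a size for the gap as well.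

Time for energies. What follows is electronic energy at ωB97M-V/def2-TZVP on geometries from B3LYP-D3(BJ)/def2-SVP in the gas phase wherever nothing else is named, with each barrier counted from the reactant at its lowest located minimum. The barriers come first. The blind forecast that the loss of carbon dioxide path would have the lower barrier holds: the barrier in electronic energy above the reactant at its lowest located minimum at ωB97M-V/def2-TZVP//B3LYP-D3(BJ)/def2-SVP in the gas phase on the loss of carbon dioxide path, 37.8 kcal/mol, is lower than that on the loss of a ketene path, 53.9 kcal/mol. The blind forecast of 20.0 kcal/mol for the gap by which the loss of carbon dioxide path would lie below the other, both barriers taken in electronic energy above the reactant at its lowest located minimum at ωB97M-V/def2-TZVP//B3LYP-D3(BJ)/def2-SVP in the gas phase, came out 3.9 kcal/mol too large. In the calculation, the barrier in electronic energy above the reactant at its lowest located minimum at ωB97M-V/def2-TZVP//B3LYP-D3(BJ)/def2-SVP in the gas phase of the loss of a ketene path lies 16.1 kcal/mol above that of the loss of carbon dioxide path. I commit to that pair of barriers as my reference. The loss of carbon dioxide path is favoured over the loss of a ketene path, of the paths computed. The functional behind the geometries supplies a second pair: the barrier in electronic energy above the reactant at its lowest located minimum at B3LYP-D3(BJ)/def2-SVP in the gas phase on the loss of carbon dioxide path, 32.0 kcal/mol, is lower than that on the loss of a ketene path, 46.5 kcal/mol. Now the far side of each path, the separated products. The reaction energy in electronic energy between the separate, relaxed molecules of the two sides at ωB97M-V/def2-TZVP//B3LYP-D3(BJ)/def2-SVP in the gas phase on the loss of a ketene path, 28.3 kcal/mol, is higher than that on the loss of carbon dioxide path, -5.4 kcal/mol.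

I go back to the transition states themselves. The charges are IAO charges and the bond orders are of Wiberg's kind, in the IAO basis, at B3LYP-D3(BJ)/def2-SVP. Where do they stand along their paths? The transition state is central in both paths. How far have the breaking bonds come? The mean share of their change in bond order that the two breaking bonds have made at the transition state of the loss of carbon dioxide path, 58%, and that at the transition state of the loss of a ketene path, 56%, are about the same. Which bond is out in front? I take the carbon dioxide path: at the transition state of the loss of carbon dioxide path, C2-O8 is further along than C9-C6. I turn to the ketene path: at the transition state of the loss of a ketene path, O8-C6 is less advanced than C9-C2. How evenly do the two bonds change on each path? The synchronicity at the transition state of the loss of carbon dioxide path, 0.55, is smaller than that at the transition state of the loss of a ketene path, 0.71.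

Now the charges on the four ring atoms, one atom at a time. I start at the methylene carbon: the charge on C9 at the transition state of the loss of carbon dioxide path, -0.37 e, is more positive than that at the transition state of the loss of a ketene path, -0.48 e. The quaternary carbon comes next: the charge on C2 at the transition state of the loss of a ketene path, 0.33 e, is more positive than that at the transition state of the loss of carbon dioxide path, 0.23 e. On the ring oxygen, the charge on O8 at the transition state of the loss of carbon dioxide path, -0.55 e, is more negative than that at the transition state of the loss of a ketene path, -0.36 e. That leaves the carbonyl carbon: the charge on C6 at the transition state of the loss of a ketene path, 0.45 e, is more negative than that at the transition state of the loss of carbon dioxide path, 0.56 e. Does the charge on C6 at the transition state go along with the barrier here?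

In this pair the lower barrier in electronic energy above the reactant at its lowest located minimum at ωB97M-V/def2-TZVP//B3LYP-D3(BJ)/def2-SVP in the gas phase goes with the more positive charge on C6 at the transition state.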